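What happens when this ketene meets this aldehyde, and how high is the barrier?

Let us begin with the drawing and take the groups one at a time: `CC(C)[CH:5]=[C:4]=O.COC(=O)OC[CH:8]=[O:3]>>COC(=O)OC[C@H:8]1[C@H:5](C(C)C)[C:4](=O)[O:3]1`. On the left stands the ketene. C5 carries one hydrogen and an isopropyl group, and a double bond joins it to C4. C4 carries no hydrogen at all: its other double bond goes to the ketene oxygen. Beside the ketene stands the aldehyde. C8 carries one hydrogen and a double bond to O3, and its remaining neighbour is a methylene group. That methylene is tied through an oxygen to a methyl carbonate group, and nothing in the carbonate changes from left to right.

Now look across the arrow. The product as drawn holds a four-membered ring, a lactone. Going round that ring, you meet C8, C5, C4 and O3, and then C8 again. So the two molecules have joined at two places. C5-C8 forms, linking the carbon with the isopropyl group to the aldehyde carbon. C4-O3 forms, linking the ketene carbon to the aldehyde oxygen. In the same step, C5-C4 drops to a single bond and C8-O3 drops to a single bond. C4 keeps the ketene oxygen as a carbonyl oxygen outside the ring. The isopropyl group stays on C5 and the carbonate chain stays on C8, so these two groups stand on neighbouring ring atoms, and the product is drawn with a set configuration at both of those carbons.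

No structure was relaxed in a solvent: each number there rests on single points at the gas-phase geometries and is set against the gas phase; energies are electronic, at B3LYP-D3(BJ)/def2-SVP, the barrier counted from the complex of the two partners; 0.5 kcal/mol or less counts as about the same. The calculation finds a barrier of 22.8 kcal/mol in the gas phase for this step. In the conductor-like model acetonitrile raises the barrier by 0.4 kcal/mol and toluene raises it by 0.2 kcal/mol: both count as about the same as in the gas phase. In SMD acetonitrile lowers the barrier by 0.1 kcal/mol and toluene lowers it by 0.2 kcal/mol: both count as about the same as in the gas phase. For each solvent the two continuum models, the conductor-like one and SMD, give barriers within 0.5 kcal/mol of each other. The charges are IAO charges. The labelled atoms are, as drawn, C5 and C4 of the ketene and C8 and O3 of the aldehyde: C5-C8 and C4-O3 form, while C5-C4 and C8-O3 each drop to a single bond. Signs aside, the labelled atoms bear about as much charge at the transition state as at the reactant end of the path. Take 100 steps computed alike whose labelled atoms bear about as much charge, signs aside, at the transition state: acetonitrile in the conductor-like model lowers the barrier in 46 of them, leaves it about the same in 36 and raises it in 18; this step is among the 36 with about the same barrier; in SMD acetonitrile leaves this step's barrier about the same.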